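`O[C@H]1[C@H](O)[C@@H](CO)O[C@@H](Oc2c[c:2]c(OC[CH:9]=[CH2:4])c(c2C(=O)C)CCc2ccc(cc2)O)[C@@H]1O`

Two bonds concern you in this step, C4-C2 and C4-C9, and here they are as drawn: `O[C@H]1[C@H](O)[C@@H](CO)O[C@@H](Oc2c[c:2]c(OC[CH:9]=[CH2:4])c(c2C(=O)C)CCc2ccc(cc2)O)[C@@H]1O>>O1c2c(CCc3ccc(cc3)O)c(C(C)=O)c(c[c:2]2[CH2:4][CH:9]C1)O[C@H]1[C@H](O)[C@H]([C@@H]([C@@H](CO)O1)O)O`. C4-C2 is the new bond. C4-C9 drops to a single bond, and no bond breaks outright. What happens here is an attack of an aryl radical on an allyl group that closes a six-membered ring.

Now look at what sits around the reacting atoms. C2 is the ring carbon that carries the unpaired electron in the reactant, and it bears no hydrogen. One neighbour of C2 on the benzene ring is a carbon with a hydrogen. The other holds the oxygen that carries the allyl group, and from that oxygen a methylene runs to C9. C9 is the inner carbon of the double bond and C4 its terminal methylene. What else is on the benzene ring? You find an acetyl group, a sugar joined through oxygen, and a two-carbon chain ending in a phenol ring. In the product, C2 and C4 are bonded and the unpaired electron is drawn on C9.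

So what do you want to know? How far apart are C4 and C2 in the transition state, and how long is C4-C9 there? The saddle point shows C4-C2 measuring 2.31 Å in the transition state, with a C4-C9 distance of 1.34 Å in the transition structure. And on either side of it? The reactant has C4-C9 of length 1.32 Å at the reactant end of the path. The product has C4-C9 of length 1.48 Å in the path's last minimum, and C4-C2 measuring 1.51 Å in the path's last minimum.

Now the energies: counting starts at the path's first minimum, in gas-phase free energy (Grimme's treatment of low modes, 1 atm and 298 K). The origin of energies and coordinates is OrbMol v2, which is a neural network potential. How high is this step? The ring closure has a barrier that comes to 7.7 kcal/mol. And where does the step finish? The calculation arrives at a reaction energy of -37.3 kcal/mol between the path's two minima. The path began from one starting conformer. The potential imitates ωB97M-V in def2-TZVPD.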